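`CC(=O)[C:7]#[N+:9][O-:4].CO[C@H](C)[CH:2]=[O:6]`

Start with what you can read off the drawing: an acetyl group sits on C7, and a stereocentre bearing a methoxy group and a methyl group sits next to C2. Here is the reaction as drawn: `CC(=O)[C:7]#[N+:9][O-:4].CO[C@H](C)[CH:2]=[O:6]>>CO[C@H](C)[C@H:2]1[O:4][N:9]=[C:7](C(C)=O)[O:6]1`. The step drawn here, read from left to right, is a 1,3-dipolar cycloaddition of a nitrile oxide to a carbonyl group.

What does each molecule bring? The nitrile oxide is `CC(=O)[C:7]#[N+:9][O-:4]`. Its reacting atoms stand in a row, C7, N9 and O4: C7 is joined to N9 by a triple bond, N9 carries the formal positive charge, and O4 carries the formal negative charge. The aldehyde is `CO[C@H](C)[CH:2]=[O:6]`. Its reacting atoms are the carbonyl carbon C2 and the carbonyl oxygen O6, and C2 also carries a hydrogen and the stereocentre. The carbonyl of the acetyl group and the methoxy group take no part in the drawn change.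

Which bonds change? Two bonds form: C7-O6 joins the carbon of the nitrile oxide to the aldehyde oxygen, and O4-C2 joins the oxygen of the nitrile oxide to the aldehyde carbon. C7-N9 drops to a double bond, and O6-C2 drops to a single bond. At the saddle point, the reacting atoms form a ring of five atoms.

And what is new in the product, `CO[C@H](C)[C@H:2]1[O:4][N:9]=[C:7](C(C)=O)[O:6]1`? It holds a ring of five atoms, with two carbons, two oxygens and one nitrogen, and the formal charges are gone. C7 now bears the acetyl group, O6 and a double bond to N9. C2 now bears a hydrogen, the side chain with the original stereocentre, O4 and O6, and it is itself a new stereocentre as drawn.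

Counted from the separated molecules: electronic energies, gas phase, geometries from B3LYP-D3(BJ)/def2-SVP throughout. 14.8 kcal/mol at M06-2X/def2-TZVP, 11.8 kcal/mol at ωB97M-V/def2-TZVP: this step's barrier moves by -3.0 kcal/mol between the two. That move has a median of -3.3 kcal/mol in its class (53 steps computed alike) and runs from -3.7 kcal/mol to -2.6 kcal/mol in eight of ten: this step lies inside that span. The barrier at M06-2X/def2-TZVP with the class's median added came within 0.7 kcal/mol of the barrier at ωB97M-V/def2-TZVP in eight of ten or more of these steps: allow for as much on a next step of the class. For this step the sum is 11.5 kcal/mol and the barrier at ωB97M-V/def2-TZVP 11.8 kcal/mol: 0.3 kcal/mol apart, within the allowance; without the median added the miss is 3.0 kcal/mol; this step is itself among the 53 steps counted.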